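On seeing `COc1cc[n:1]cc1.C=C[CH2:7][Br:8]>>C=C[CH2:7][n+:1]1ccc(OC)cc1.[Br-:8]`, the forecaster thought of a ring nitrogen attacking the carbon that carries bromine. As drawn, from left to right, this step is a Menshutkin-type alkylation of an azine at nitrogen by an alkyl halide. Partner A is `COc1cc[n:1]cc1`, which bears N1, and partner B is `C=C[CH2:7][Br:8]`, which bears C7 and Br8. The methoxy group stands para to N1. The vinyl group is attached to C7. The drawn change is that N1-C7 forms and C7-Br8 breaks.

The forecaster reasoned that the methoxy group would donate electron density into the ring and raise the energy of the nitrogen lone pair. It reasoned that this should make N1 a better nucleophile than the unsubstituted ring. The forecaster argued that the vinyl group should spread the positive charge developing at C7 into the double bond. It expected that overlap to lower the barrier. Bromide was thought to be a good leaving group. The forecaster assumed that charge separation along the path would make stabilisation by the polar solvent matter. From all this the forecaster inferred one figure for the barrier above the encounter complex.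

For the geometry, the forecaster expected a soft polarizable leaving group and a delocalized allylic centre to give a stretched transition state. It expected C7-Br8 to be stretched from its normal length. N1-C7 should still be long at that point. The forecaster judged that bond breaking and bond forming should be roughly balanced in fractional terms. It concluded that the transition state should be central.

The bond that breaks starts from C7-Br8 measuring 2.02 Å at the reactant end of the path. The optimised structure then has C7-Br8 measuring 2.50 Å at the transition state. The forecast of 2.45 Å for C7-Br8 was 0.05 Å too short, which counts as a hit.

For the bond that forms, the calculation ends on N1-C7 measuring 1.49 Å at the product end of the path and passes through N1-C7 measuring 2.32 Å at the transition state. The forecast of 2.15 Å for N1-C7 was 0.17 Å too short.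

How far have the two bonds come? The bond orders are of Wiberg's kind, in the IAO basis and the charges are IAO charges, at B3LYP-D3(BJ)/ma-def2-SVP (with p functions on hydrogen). The computed structure has N1-C7 with a bond order of 0.22 at the transition state and C7-Br8 with a bond order of 0.46. N1-C7 has made 23% of its change in bond order, and C7-Br8 has made 51% of its change in bond order. Bond breaking and bond forming are thus less balanced than the forecaster expected, with breaking ahead. On average the two forming and breaking bonds stand at 37% of their change in bond order. The blind forecast that the transition state would be central does not hold: the saddle point is early. The path has a single stage, and along the path N1-C7 lags behind C7-Br8.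

The charges can be read atom by atom. The nitrogen atom carries N1 with a charge of -0.34 e at the reactant end of the path and N1 with a charge of -0.24 e at the transition state. The bromine atom carries Br8 with a charge of -0.16 e at the reactant end of the path and Br8 with a charge of -0.61 e at the transition state. Counted by molecule, partner A has given up 0.20 e of charge at the transition state, and partner B has taken up 0.20 e of charge at the transition state.

The energy of the step comes next. What follows is electronic energy at M06-2X/def2-TZVP on geometries from B3LYP-D3(BJ)/ma-def2-SVP (with p functions on hydrogen) in a conductor-like polarizable continuum model of acetonitrile wherever nothing else is named, with each barrier counted from the complex of the two partners; the geometries were optimised in that medium too. The electronic distortion energy of partner B at B3LYP-D3(BJ)/ma-def2-SVP (with p functions on hydrogen) in a conductor-like polarizable continuum model of acetonitrile, 12.8 kcal/mol, is larger than that of partner A, 0.2 kcal/mol. Against this stands an electronic interaction energy of -6.7 kcal/mol between the two distorted partners at the transition state at B3LYP-D3(BJ)/ma-def2-SVP (with p functions on hydrogen) in a conductor-like polarizable continuum model of acetonitrile. Across the whole step the calculation has a -24.2 kcal/mol reaction energy in electronic energy between the minima at the two ends of the path at M06-2X/def2-TZVP//B3LYP-D3(BJ)/ma-def2-SVP (with p functions on hydrogen) in a conductor-like polarizable continuum model of acetonitrile. The same geometries also carry a barrier of 6.4 kcal/mol in electronic energy above the separated molecules at B3LYP-D3(BJ)/ma-def2-SVP (with p functions on hydrogen) in a conductor-like polarizable continuum model of acetonitrile. The climb itself comes out as a barrier of 15.0 kcal/mol in electronic energy above the complex of the two partners at M06-2X/def2-TZVP//B3LYP-D3(BJ)/ma-def2-SVP (with p functions on hydrogen) in a conductor-like polarizable continuum model of acetonitrile. The blind forecast of 18.0 kcal/mol for the barrier in electronic energy above the complex of the two partners at M06-2X/def2-TZVP//B3LYP-D3(BJ)/ma-def2-SVP (with p functions on hydrogen) in a conductor-like polarizable continuum model of acetonitrile was 3.0 kcal/mol too high.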